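A pyrimidine ring, fused to a lactam ring and bonded through a single carbon-carbon link to a benzene ring, forms the centre of compound P, `c1(C(F)(F)F)cc(cc(C(F)(F)F)c1)CN1[C:3](=O)[c:5]2c(nc(N3C[C@@H](N([C@@H](C3)C)C(=O)C)C)[n:2][c:7]2-[c:6]2[c:4](ccc[cH:8]2)C)OC[C@H](C1)C`. OrbMol v2 (a neural network potential) gave coordinates and energies. The lactam ring holds its carbonyl carbon, C3, on C5 of the pyrimidine and closes through an oxygen atom on the pyrimidine carbon beside C5. The lactam nitrogen carries a benzyl group whose benzene ring bears trifluoromethyl groups, and a piperazine ring with methyl groups and an acetyl group hangs from the pyrimidine carbon between the ring nitrogens. Around C7-C6 of compound P, C4 bears a methyl group, C8 bears a hydrogen, C5 belongs to a fused ring and N2 is bare.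

A pyridine ring is bonded to the pyrimidine ring of a fused pyrazole and pyrimidine system in compound Q, `c1[cH:15][c:12](-[c:13]2[n:11]cnc3[c:10]2cnn3CCN2CCCCC2)[c:9]([CH3:14])nc1`. The link runs from C12 of the pyridine to C13 of the pyrimidine, C9 stands beside the pyridine nitrogen, and the pyrazole nitrogen carries an ethyl chain ending at the nitrogen of a piperidine ring. Around C12-C13 of compound Q, C10 belongs to a fused ring, N11 is bare, C9 bears a methyl group and C15 bears a hydrogen.

A benzene ring is bonded to the pyrimidine ring of a fused pyrrole and pyrimidine system in compound R, `c1[n:20][c:21](-[c:18]2[c:19](c(NC(c3ccc(cc3)C3CC3)=O)cc([cH:17]2)F)[CH3:16])[c:22]2c([nH]cc2CN(C(C=C)=O)C)n1`. The benzene ring also carries a fluorine atom and, on the carbon beside C19, an amide nitrogen acylated by a benzoyl group with a cyclopropyl ring at its para position. The pyrrole carbon beside C22 carries a methylene group leading to the methylated nitrogen of an acrylamide. Next to the axis of compound R, C22 belongs to a fused ring, N20 is bare, C19 bears a methyl group and C17 bears a hydrogen.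

In each the step is a biaryl-type turn through the plane. How do the barriers of these turns rank? The geometry of each path comes first. Going through the plane brings C5 of compound P past C8 and N2 past C4. The angle between the two ring planes of compound P is about 70° before the turn, 4° in the transition state and about 85° after the turn. Where C5 of compound P passes C8, the nearest approach is C3···H8 at 2.08 Å. The pyridine ring of the second molecule takes the same kind of path. Going through the plane brings C9 of compound Q past N11 and C15 past C10. The twist about C12-C13 of compound Q reads 0° at the transition state, against about 45° before the turn and about 45° after the turn. Where C9 of compound Q passes N11, the nearest approach is H14···N11 at 2.52 Å. The benzene ring of the third molecule turns in the same manner. At the transition state C19 of compound R faces N20 and C17 faces C22. The angle between the two ring planes of compound R is about 90° before the turn, 1° in the transition structure and about 70° after the turn. The potential mimics ωB97M-V with def2-TZVPD. At the saddle point, where C19 of compound R meets N20, H16···N20 is down to 2.29 Å. Numbers mean gas-phase electronic energy, measured from the starting minimum. The path of the lactam system requires a climb of 13.5 kcal/mol to the saddle point for compound P. The pyridine system has a barrier of 4.3 kcal/mol for compound Q, and the benzene ring of the pyrrole system passes a saddle point 23.5 kcal/mol above the start for compound R. One starting conformer of each molecule was followed. End minus start of compound P comes to 0.9 kcal/mol, and the two count as level. The end minus the start of compound Q comes to 0.1 kcal/mol, and the two count as level. One saddle point was located for each molecule, and more may exist. Counted from the start, the final form of compound R is 5.5 kcal/mol higher. From the lowest barrier to the highest the order is compound Q, compound P, compound R. Away from the axis, the rings carry a lactam and a piperazine in compound P, a piperidine chain in compound Q, and an acrylamide side chain with a benzoyl amide in compound R. These molecules differ in more than the groups beside the axis.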